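Start at the reactant end of the path, with the two partners as drawn: formic acid, `O=CO`, and a small diamine, `CCC(N)CN`. The reaction on the page is `O[CH:7]=[O:4].CC[CH:8]([NH2:2])[CH2:1]N>>[H]/[N:2]=[CH:8]/CC.N[CH2:1][CH:7](O)[OH:4]`.

I read the left side as any synthetic chemist reads a scheme, atom by atom. In the diamine, C8 carries an ethyl group, one hydrogen and the amino nitrogen N2. It is joined to C1, a methylene carbon that bears the second amino group. H2 is one of the two hydrogens on N2. In formic acid, C7 carries one hydrogen, a hydroxyl group and the carbonyl oxygen O4.

Now the right side. One product is an imine: N2 is doubly bonded to C8, which still has its ethyl group and its hydrogen, and N2 keeps one hydrogen. The other product has C1, with its amino group, joined to C7, and C7 carries two hydroxyl groups. One of those is the old carbonyl oxygen O4, now with the former H2 on it. Every species as drawn is neutral.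

So the backbone of the diamine is cut. C1-C8 breaks and H2-N2 breaks, while C7-C1 forms and O4-H2 forms. C8-N2 rises to a double bond, and C7-O4 drops to a single bond. Both ends of the carbonyl group of formic acid receive something from the diamine: C7 receives C1, and O4 receives H2. What the diamine gives up comes from two neighbouring atoms, C8 and N2, and these are the two atoms left doubly bonded. Followed around, C7, C1, C8, N2, H2 and O4 make up the ring of six atoms that the reacting atoms form at the transition state.

That leaves three things open. How high is the climb? Where along the path does the transition state lie? And do these bonds change together, or one after the other?

Before any numbers, the terms. Throughout, energies are given in electronic energy at B3LYP-D3(BJ)/def2-SVP in the gas phase, unless something else is named, and a barrier is counted from the complex of the two partners. Charges are IAO charges and bond orders are Wiberg bond orders in the IAO basis.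

Look at the four bonds that are made or broken outright, the two forming ones and the two breaking ones, and note where each atom stands at an opening point of the stretch. 2% into the stretch of the path in which the bonds change, the electronic energy at B3LYP-D3(BJ)/def2-SVP in the gas phase stands at 37.1 kcal/mol above the complex of the two partners; C7-C1 is 2.67 Å long (bond order 0.02), O4-H2 is 1.90 Å long (0.04), C1-C8 is 1.83 Å long (0.86), H2-N2 is 1.02 Å long (0.88).

Next, the top of the climb. The transition state lies at 64% of the stretch of the path in which the bonds change. Judged by how far the bond changes have come, the transition state is central. The climb to that saddle point comes out as an 83.0 kcal/mol barrier in electronic energy above the complex of the two partners at B3LYP-D3(BJ)/def2-SVP in the gas phase. Beside it stands an 88.4 kcal/mol barrier in electronic energy above the complex of the two partners at ωB97M-V/def2-TZVP//B3LYP-D3(BJ)/def2-SVP in the gas phase.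

And the sequence of the bond changes? Along the path the bonds change in one stage. Along the path C1-C8 changes before C7-C1. Along the path O4-H2 lags behind C1-C8, and along the path H2-N2 lags behind C1-C8.

Past the saddle point, look at the same four bonds again, with an eye on the backbone bond and on where the hydrogen H2 now sits between nitrogen and oxygen. 75% into the stretch of the path in which the bonds change, the electronic energy at B3LYP-D3(BJ)/def2-SVP in the gas phase stands at 79.0 kcal/mol above the complex of the two partners; C7-C1 is 1.98 Å long (bond order 0.68), O4-H2 is 1.30 Å long (0.37), C1-C8 is 2.63 Å long (0.10), H2-N2 is 1.21 Å long (0.52). At 75% of that stretch the path is not yet at its end: the energy there lies 59.0 kcal/mol above the minimum at the product end of the path. The step carries a reaction energy of 20.0 kcal/mol in electronic energy between the minima at the two ends of the path at B3LYP-D3(BJ)/def2-SVP in the gas phase.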